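`Cc1nc2cnccc2n1CC1CCN(C(=O)[CH2:7][N:1]([C:3](=[O:2])[c:6]2ccc(N)c[cH:4]2)[CH3:5])CC1`

The bond that turns is C3-N1, between a carbonyl carbon and an amide nitrogen. I draw the whole molecule: `Cc1nc2cnccc2n1CC1CCN(C(=O)[CH2:7][N:1]([C:3](=[O:2])[c:6]2ccc(N)c[cH:4]2)[CH3:5])CC1`. No bond forms or breaks: this is a turn about the bond from carbon to nitrogen of a tertiary amide. I start with the neighbours. C3 carries O2 and a benzene ring, joined at C6. C4 sits on that ring, beside C6, and an amino group stands opposite C6. N1 carries the methyl carbon C5 and the methylene carbon C7. From C7 the chain runs to a second amide carbonyl and on to the nitrogen of a piperidine ring. A methylene link on the far side of that ring reaches a fused imidazole and pyridine system. I leave that tail aside and watch the atoms around the bond. A neural network potential named OrbMol v2 provided the geometries and energies.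

The drawing leaves me with questions. Which group starts beside O2, and which ends there? How far does C3-N1 stretch at the top? Does N1 stay flat or fold? Does the benzene ring stay still while the amide turns? How much does the climb cost, and where does the end sit against the start?

I take the groups on N1 first. C5 and C7 trade places: C5 is on the side of O2 at the outset, C7 at the finish. At the outset the torsion angle O2-C3-N1-C5 is about 10°, at the top -57°, at the finish about -160°. The dihedral angle O2-C3-N1-C7 is about -160° at the outset, 65° at the top and about 0° at the finish. The potential aims to copy ωB97M-V in def2-TZVPD. At the top both groups on N1 lean toward O2, one on each face of the carbonyl plane. Now I read the bond itself. C3-N1 reads 1.45 Å at the top, against 1.37 Å at the outset and 1.37 Å at the finish. I move to the atom at its far end. The total of the bond angles around N1 goes from 359° at the outset to about 330° at the top and to 356° at the finish. Just one of the two ways over the top was computed. Then I look across C3 to the ring. The group joined through C3-C6 turns as well. At the top the departure from flat about C3-C6 comes to about 10°; it is about 35° at the outset and about 50° at the finish. C3-C6 is 1.48 Å at the top, against 1.50 Å at the outset and 1.49 Å at the finish.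

The geometry is settled, and I turn to the energies. Gas-phase electronic energy is meant, measured from the starting form, save where noted. I read a climb of 10.5 kcal/mol in electronic energy to the saddle point and a barrier of 11.1 kcal/mol in free energy at 298 K, low modes after Grimme. The barrier belongs to one initial conformer. I now compare the ends. The end lies 1.1 kcal/mol above the start in electronic energy. I also note a return barrier of 9.4 kcal/mol in electronic energy. In free energy at 298 K the end lies at 0.9 kcal/mol against the start.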